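`C[CH2:9][OH:6].COC[N:3]=[C:2](C)C`

What does changing the group on N3 from methoxymethyl to cyanomethyl do to the barrier and the transition state of the reaction `C[CH2:9][OH:6].COC[N:3]=[C:2](C)C>>C[CH:9]=[O:6].COC[NH:3][CH:2](C)C`?

The two imines are `COC[N:3]=[C:2](C)C` and `C[C:2](C)=[N:3]CC#N`. In both, N3 is double-bonded to C2, and C2 carries two methyl groups. N3 also carries a methylene carbon, and that methylene bears the methoxy group in one imine and the cyano group in the other. The group that varies therefore stands on N3, an atom that gains a bond, and next to C2, another such atom. The partner in both reactions is `C[CH2:9][OH:6]`, in which C9 bears a methyl group, H9 and O6, while O6 bears H6. As drawn, two bonds form and two break: H9-C2 and H6-N3 form, and H9-C9 and O6-H6 break. The products are the aldehyde `CC=O` and the amine, `COCNC(C)C` or `CC(C)NCC#N`.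

The forecaster reasoned that the cyano group would withdraw electrons much more strongly than the methoxy group. It reasoned that C2 would then be more electrophilic toward the incoming H9. It thought that N3 would also be a poorer acceptor for H6. The forecaster judged the movement of H9 to be the more demanding half, so it expected the gain at C2 to outweigh the loss at N3. The forecaster expected the cyanomethyl imine to have the lower barrier. It expected the intervening methylene to damp the effect, and it guessed a definite figure for the gap.

The setting, unless another is named: electronic energy, ωB97M-V/def2-TZVP//B3LYP-D3(BJ)/def2-SVP, the gas phase, with a barrier measured from the separated molecules. As to the order of the two members, the blind forecast that the cyanomethyl member would have the lower barrier does not hold: the barrier in electronic energy above the separated molecules at ωB97M-V/def2-TZVP//B3LYP-D3(BJ)/def2-SVP in the gas phase for the methoxymethyl member, 27.0 kcal/mol, is lower than that for the cyanomethyl member, 29.1 kcal/mol. The blind forecast of 1.5 kcal/mol for the gap by which the cyanomethyl member would lie below the other, both barriers taken in electronic energy above the separated molecules at ωB97M-V/def2-TZVP//B3LYP-D3(BJ)/def2-SVP in the gas phase, came out 3.6 kcal/mol too large. Set side by side, the barrier in electronic energy above the separated molecules at ωB97M-V/def2-TZVP//B3LYP-D3(BJ)/def2-SVP in the gas phase of the cyanomethyl member lies 2.1 kcal/mol above that of the methoxymethyl member.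

Now the transition states, taken bond by bond. By bond order is meant the Wiberg bond order in the IAO basis, at B3LYP-D3(BJ)/def2-SVP. The changed group stands on N3, where H6-N3 forms. The two optimised structures show an H6-N3 distance of 1.13 Å at the transition state of the methoxymethyl member and an H6-N3 distance of 1.16 Å at the transition state of the cyanomethyl member. H6 comes from O6, and O6-H6 at the transition state of the methoxymethyl member, 1.41 Å, is longer than that bond at the transition state of the cyanomethyl member, 1.33 Å. For the progress of these two bonds, O6-H6 and H6-N3 are about equally far along at the transition state of the methoxymethyl member, and at the transition state of the cyanomethyl member, O6-H6 and H6-N3 are about equally far along.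

Then comes H9, on its way between C9 and C2. At C2, the atom beside N3, H9-C2 at the transition state of the cyanomethyl member, 1.51 Å, is shorter than that bond at the transition state of the methoxymethyl member, 1.57 Å. At C9, H9-C9 at the transition state of the cyanomethyl member, 1.28 Å, is longer than that bond at the transition state of the methoxymethyl member, 1.24 Å. For the progress of this pair of bonds, H9-C9 and H9-C2 are about equally far along at the transition state of the methoxymethyl member, and at the transition state of the cyanomethyl member, H9-C9 and H9-C2 are about equally far along. Between the two transferring hydrogens, at the transition state of the methoxymethyl member, H6-N3 is further along than H9-C9, and H6-N3 is further along than H9-C9 at the transition state of the cyanomethyl member.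

Over all the bonds that form and break, the mean share of their change in bond order that the four forming and breaking bonds have made at the transition state of the methoxymethyl member, 48%, and that at the transition state of the cyanomethyl member, 49%, are about the same. On how evenly they change, the synchronicity at the transition state of the cyanomethyl member, 0.84, is larger than that at the transition state of the methoxymethyl member, 0.77. Along the path, the transition state is central in both members. Where the step ends, the reaction energy in electronic energy between the separate, relaxed molecules of the two sides at ωB97M-V/def2-TZVP//B3LYP-D3(BJ)/def2-SVP in the gas phase for the methoxymethyl member, -5.7 kcal/mol, and that for the cyanomethyl member, -5.8 kcal/mol, are about the same. The barrier in electronic energy above the separated molecules at B3LYP-D3(BJ)/def2-SVP in the gas phase for the methoxymethyl member, 14.9 kcal/mol, is lower than that for the cyanomethyl member, 17.5 kcal/mol.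

Does the barrier go along with the O6-H6 distance at the transition state in this pair?

In this pair the lower barrier in electronic energy above the separated molecules at ωB97M-V/def2-TZVP//B3LYP-D3(BJ)/def2-SVP in the gas phase goes with the longer O6-H6 distance at the transition state.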